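In `[H]/[N:6]=[C:2](\C)N` the imine carbon C2 carries a methyl group and an amino group, and the imine nitrogen N6 carries one hydrogen. In `N/[CH:4]=[CH:5]\O` the alkene carbon C4 bears an amino group and its neighbour C5 a hydroxyl group. The product `C[C@@:2]1(N)[NH:6][C@@H:5](O)[C@H:4]1N` is a saturated ring of three carbons and one nitrogen, in which each of these groups remains on the atom that held it at the start. Reading the structures forward, two bonds form: C2-C4 forms between the imine carbon and the amino-bearing alkene carbon, and N6-C5 forms between the imine nitrogen and the hydroxyl-bearing carbon. In the same step C5-C4 drops to a single bond, and C2-N6 drops to a single bond. At the saddle point the reacting atoms C2, C4, C5 and N6 form a ring of four atoms. The saddle point and the minima on both sides were optimised at B3LYP-D3(BJ)/def2-SVP in the gas phase; each further level is a single point on those structures. How high is the barrier for closing this ring from the two molecules, and by how much does the number differ when the level is changed? A convention comes before any energy: unless something else is named, an energy here is an electronic energy at B3LYP-D3(BJ)/def2-SVP in the gas phase, and a barrier is counted from the separated molecules. The shifts are taken level by level. For the first of the other levels, the single points show that in electronic energy in the gas phase, the change from B3LYP-D3(BJ)/def2-SVP to M06-2X/def2-TZVP//B3LYP-D3(BJ)/def2-SVP raises the barrier, counted from the separated molecules, by 6.9 kcal/mol. For the second, in electronic energy in the gas phase, the change from B3LYP-D3(BJ)/def2-SVP to ωB97M-V/def2-TZVP//B3LYP-D3(BJ)/def2-SVP raises the barrier, counted from the separated molecules, by 5.4 kcal/mol. The barriers themselves come next, in the same order of levels: the barrier in electronic energy above the separated molecules in the gas phase, always with the saddle point and the minima on both sides as optimised at B3LYP-D3(BJ)/def2-SVP, comes to 50.9 kcal/mol at B3LYP-D3(BJ)/def2-SVP, 57.8 kcal/mol at M06-2X/def2-TZVP and 56.3 kcal/mol at ωB97M-V/def2-TZVP.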